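You are looking for the bonds that have to be made and broken, and the atom labels in this reaction name them: `CC(C)[n:6]1[n:8][c:9](C)[o:7][c:4]1=O>>CC(C)[N-:6][N+:8]#[C:9]C.O=[C:4]=[O:7]`. The step drawn here, read from left to right, is a loss of carbon dioxide from a 1,3,4-oxadiazol-2(3H)-one to a nitrile imine.

Which bonds are gone on the right-hand side? There are two, C9-O7 and N6-C4, and each of them is a ring bond on the left. Which bonds are new? None is: every pair of atoms bonded on the right is already bonded on the left.

Now take the molecules in turn. The left-hand side is one molecule, `C[c:9]1[n:8][n:6](C(C)C)[c:4](=O)[o:7]1`, and it contains a five-membered ring. What sits at the reacting atoms? N6 carries an isopropyl group, C9 carries a methyl group, and C4 carries a carbonyl oxygen outside the ring.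

What do you find on the right-hand side? You find two separate molecules. The first is the open chain `C[C:9]#[N+:8][N-:6]C(C)C`, the nitrile imine. Look at its formal charges: N8 is positive and N6 is negative. A triple bond is drawn between C9 and N8, and N6 now ends the chain with its isopropyl group. The second molecule is `O=[C:4]=[O:7]`, the carbon dioxide. It takes C4, the carbonyl oxygen and O7 out of the ring, and C4-O7 rises to a double bond.

A single level serves throughout, B3LYP-D3(BJ)/def2-SVP in the gas phase, for geometries and harmonic frequencies too; both reaction energies are taken between the separate, relaxed molecules of the two sides, the reactant side's energy being taken off the product side's; throughout this class one molecule becomes two; free energies are for ideal gases at 298.15 K, each species at 1 atm. In electronic energy the reaction energy is 50.5 kcal/mol, in free energy 34.4 kcal/mol: this step's correction comes to -16.1 kcal/mol. By itself the entropy term is -13.3 kcal/mol: each of the two products has translation and rotation of its own, where the one reactant had a single share; the remaining -2.8 kcal/mol of the correction comes from zero-point energy and thermal enthalpy. Taking every class together, over 8,144 computed steps in which one molecule becomes two, none larger than 24 non-hydrogen atoms, the correction has a median of -15.1 kcal/mol, and four in five lie between -17.1 kcal/mol and -13.3 kcal/mol; a step of an unknown class can go by this: take 15.1 kcal/mol off its electronic reaction energy, give or take 2.0 kcal/mol. The margin is too narrow for some kinds of splitting, though, which take off about 18 kcal/mol. The 111 steps counted for this class have their median correction at -16.4 kcal/mol, and four in five of the corrections lie between -16.9 kcal/mol and -15.7 kcal/mol; the step told here stands inside that range. For a further step of the class: take 16.4 kcal/mol off its electronic reaction energy to obtain the one in free energy; margin 0.7 kcal/mol (how far that range reaches from its median); the margins told here describe the correction's spread, not the reaction energy's accuracy. On this step, by the count of molecules alone, 50.5 kcal/mol less 15.1 kcal/mol gives 35.4 kcal/mol, 1.0 kcal/mol from the computed 34.4 kcal/mol: inside the count's margin of 2.0 kcal/mol. With the class known, 50.5 kcal/mol less 16.4 kcal/mol comes to 34.1 kcal/mol, which leaves 0.3 kcal/mol to the computed 34.4 kcal/mol, inside the class's margin of 0.7 kcal/mol; of the two the class's rule lands nearer.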